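`[CH2:2]=[S+:6][O-:3].C[C:5](C)=[CH:4]C=O>>C[C:5]1(C)[O:3][S:6][CH2:2][C@H:4]1C=O`

`[CH2:2]=[S+:6][O-:3].C[C:5](C)=[CH:4]C(F)F>>C[C:5]1(C)[O:3][S:6][CH2:2][C@@H:4]1C(F)F`

Each of the two reactions drawn here, read from left to right, is a 1,3-dipolar cycloaddition of a sulfine (a thiocarbonyl oxide) to an alkene.

The formyl member and the difluoromethyl member differ at one position of the alkene: C4 carries a formyl group in the one and a difluoromethyl group in the other. The sulfine is identical in both, with the methylene carbon C2 doubly bonded to the positively charged sulfur S6, which also carries the negatively charged oxygen O3. In the alkene, C4 also bears one hydrogen, and its double-bond partner C5 bears two methyl groups. Two new bonds form in each member: C2-C4 at one end of the sulfine and O3-C5 at the other. No bond breaks as drawn. C2-S6 drops to a single bond, and C4-C5 drops to a single bond. The varied group is therefore attached directly to an atom that gains a bond, while the group itself takes part in neither new bond. Each product is a neutral, saturated five-membered ring running through O3, S6, C2, C4 and C5, with the two methyl groups on C5 and the varied group still in place.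

All barriers here come from one level, B3LYP-D3(BJ)/def2-SVP, in the gas phase; at 1.0 kcal/mol or less a gap counts as too close to call; both kinds of energy are asked on one set of geometries, optimised at B3LYP-D3(BJ)/def2-SVP, with the harmonic frequencies from there; either member's barrier starts from the separated molecules; for the free energies every molecule counts as an ideal gas at 1 atm and 298.15 K; from two separated molecules a barrier in free energy also counts the free motion that is lost when the two move as one at the saddle point, which the electronic energy leaves out.

In electronic energy, the formyl member has a barrier of 7.4 kcal/mol and the difluoromethyl member one of 4.9 kcal/mol, a gap of 2.5 kcal/mol with the difluoromethyl member as the lower.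

For the formyl member the barrier in free energy is 21.8 kcal/mol, for the difluoromethyl member it is 19.7 kcal/mol, a gap of 2.1 kcal/mol with the difluoromethyl member as the lower.

The formyl member's barrier moves by +14.4 kcal/mol from electronic energy to free energy, the difluoromethyl member's by +14.8 kcal/mol; with its sign, as the difluoromethyl member's barrier less the formyl member's, the gap reads -2.5 kcal/mol and then -2.1 kcal/mol: a move of 0.4 kcal/mol.

Across 436 counted pairs of 356 reactions in this class, the same change of the kind of energy moves a barrier by 14.8 kcal/mol in the median and a pair's gap by 0.4 kcal/mol, sizes without sign; eight of ten gaps move by 0.8 kcal/mol or less; counted over the 297 pairs whose gap is called in electronic energy: the same order in free energy in 245, the other order in none, too close to call in 52; this pair is among those counted.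

For a further pair of this class, what the gap is in electronic energy serves as the estimate in free energy, and 0.8 kcal/mol is what eight of ten keep within; a single barrier is another matter: its median move, 14.8 kcal/mol, is at least twice the gap's, 0.4 kcal/mol; the 0.8 kcal/mol comes from the spread of the gaps' moves and holds nothing of the error of the harmonic treatment.

Worked on this pair: a move of 0.4 kcal/mol, within the 0.8 kcal/mol that eight of ten keep; and the order stands: the lower barrier is the difluoromethyl member's in electronic energy and in free energy.

How often such an estimate holds was counted on some computed cases of the class; for further cases it may hold less often.

Oxidised sulfur needs a larger basis than def2-SVP. Outside that comparison, on the same geometries, the more reliable ωB97M-V/def2-TZVP gives electronic barriers of 16.4 kcal/mol for the formyl member and 16.1 kcal/mol for the difluoromethyl member. By those values the two barriers are too close to rank. In free energy, by the same corrections as above, they become 30.8 kcal/mol for the formyl member and 30.9 kcal/mol for the difluoromethyl member, so there the two barriers are too close to rank.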